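`COC[C:7]1=[CH:5][CH2:1][N:8]=[N:6][C@H:3]1C`

The ring as drawn has a methyl group on C3 and a methoxymethyl group on the neighbouring C7, while C1 and C5 on the other side carry only hydrogens. With its atoms numbered, the step is `COC[C:7]1=[CH:5][CH2:1][N:8]=[N:6][C@H:3]1C>>COC/[C:7]([CH:5]=[CH2:1])=[CH:3]\C.[N:8]#[N:6]`. Going round the ring, there are six atoms: C1, N8, N6, C3, C7 and C5. N8 and N6 share a double bond, and so do C7 and C5. C1 and C3 are the two ring carbons that hold a nitrogen, and C3 is drawn as a stereocentre.

As drawn, from left to right, this step is a retro-Diels-Alder loss of dinitrogen from a 3,6-dihydropyridazine to a diene.

Two bonds break, C1-N8 and C3-N6. N6 and N8 leave the ring as dinitrogen, and N6-N8 is drawn as a triple bond on the right-hand side. On the carbon side, C1-C5 rises to a double bond, C7-C3 rises to a double bond, and C5-C7 drops to a single bond. What remains is an open chain with a methylene end at C1. The methyl group stays on C3 and the methoxymethyl group stays on C7, and the drawing gives the new C7-C3 double bond a defined geometry.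

What should a chemist make of this from the drawing alone? The forecaster reasoned that the great stability of dinitrogen would make the step strongly exothermic. It expected the forming triple bond to stabilise the transition state and to keep the barrier down. The forecaster thought the two breaking bonds unequal. It argued that the methyl group on C3 should weaken C3-N6 and should stabilise any partial radical or cationic character building up at C3. The forecaster reasoned that the new C7-C3 double bond could start forming as C3-N6 lengthens. It concluded that C3-N6 should run ahead of C1-N8, with both breaking through a single transition state and no intermediate. The forecaster reasoned that so downhill a step should have an early transition state, with a ring geometry still close to the reactant.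

Now for the calculation. Throughout what comes next, barriers are counted from the minimum at the reactant end of the path; unless something else is named they are given in electronic energy, in the gas phase, at B3LYP-D3(BJ)/def2-SVP. For the bonds, the bond orders are of Wiberg's kind, in the IAO basis and the charges are IAO charges.

The two bonds to nitrogen are what to watch along the path, so the reading starts with their lengths and bond orders. At 2% of the stretch of the path in which the bonds change the electronic energy at B3LYP-D3(BJ)/def2-SVP in the gas phase is 2.0 kcal/mol above the minimum at the reactant end of the path, with C1-N8 at 1.57 Å (bond order 0.89), C3-N6 at 1.60 Å (0.86).

How high is the maximum on this path? The calculation puts the step at a barrier of 8.4 kcal/mol in electronic energy above the minimum at the reactant end of the path at B3LYP-D3(BJ)/def2-SVP in the gas phase. Beside it stands a barrier of 11.9 kcal/mol in electronic energy above the minimum at the reactant end of the path at ωB97M-V/def2-TZVP//B3LYP-D3(BJ)/def2-SVP in the gas phase. The blind forecast of 30.0 kcal/mol for the barrier in electronic energy above the minimum at the reactant end of the path at B3LYP-D3(BJ)/def2-SVP in the gas phase came out 21.6 kcal/mol too high.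

Where along the path does that maximum lie? The transition state lies at 26% of the stretch of the path in which the bonds change. The blind forecast that the transition state would be early holds: judged by how far the bond changes have come, the transition state is early.

And do C1-N8 and C3-N6 change one after the other or as a pair? At the saddle point, C3-N6 and C1-N8 are about equally far along at the transition state. Taking each bond on its own course, C1-N8 reaches half of its change at 34% of the stretch of the path in which the bonds change. The second bond gives the same kind of reading: C3-N6 reaches half of its change at 34% of that stretch. Concerning the sequence, the blind forecast that C3-N6 would change before C1-N8 along the path does not hold: along the path C3-N6 and C1-N8 change together. For the shape of the whole path, the forecast that the path would run in one stage holds: the path has a single stage.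

Past the maximum, the same two bonds to nitrogen are again the thing to read, along with the energy at that spot. At 52% of the stretch of the path in which the bonds change the electronic energy at B3LYP-D3(BJ)/def2-SVP in the gas phase is 1.3 kcal/mol below the minimum at the reactant end of the path, with C1-N8 at 2.11 Å (bond order 0.24), C3-N6 at 2.09 Å (0.24). At 52% of that stretch the path is not yet at its end: the energy there lies 27.8 kcal/mol above the minimum at the product end of the path. The step has a reaction energy in electronic energy between the minima at the two ends of the path at B3LYP-D3(BJ)/def2-SVP in the gas phase that comes to -29.1 kcal/mol.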